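`C=CC[N+:4](=[CH2:7])[O-:9].C[Si](C)(C)[C:2]#[CH:5]`

What sits on the reacting atoms? The nitrone end C7 is a plain methylene joined to N4, and N4 also bears an allyl group and O9, which carries the negative charge. On the alkyne, the trimethylsilyl group sits on C2, while C5 carries a hydrogen. The reaction as drawn is `C=CC[N+:4](=[CH2:7])[O-:9].C[Si](C)(C)[C:2]#[CH:5]>>C=CC[N:4]1[CH2:7][C:2]([Si](C)(C)C)=[CH:5][O:9]1`. The step drawn here, read from left to right, is a 1,3-dipolar cycloaddition of a nitrone to an alkyne. The new bonds C7-C2 and O9-C5 form, and C7-N4 drops to a single bond. The product holds a five-membered ring.

What could be foreseen from this alone? The forecaster reasoned that the plain C7 would carry no penalty at that end. It expected the silyl group beside the forming C7-C2 bond to cost energy at the transition state. It judged this orientation the less favoured sense of addition for a terminal alkyne. It thought the dipole small and reactive, and it expected a barrier above that of the simplest nitrone-alkyne addition. For the reaction energy, the forecaster reasoned that exchanging a triple bond and a nitrone pi bond for two sigma bonds and a ring double bond should be downhill. It assumed that the five-membered ring would cost a small amount of energy. It thought the silyl group comfortable on a trigonal carbon.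

A figure needs its terms. What follows is electronic energy at ωB97M-V/def2-TZVP on geometries from B3LYP-D3(BJ)/def2-SVP in the gas phase, with each barrier counted from the separated molecules, wherever nothing else is named. The calculation arrives at a 10.0 kcal/mol barrier in electronic energy above the separated molecules at ωB97M-V/def2-TZVP//B3LYP-D3(BJ)/def2-SVP in the gas phase. The blind forecast of 17.0 kcal/mol for the barrier in electronic energy above the separated molecules at ωB97M-V/def2-TZVP//B3LYP-D3(BJ)/def2-SVP in the gas phase proved 7.0 kcal/mol too high.

But is bare electronic energy the right kind of energy to quote? With zero-point motion included, the step stands at an 11.4 kcal/mol barrier in electronic energy with zero-point energy above the separated molecules at ωB97M-V/def2-TZVP//B3LYP-D3(BJ)/def2-SVP in the gas phase. Enthalpy offers a 10.9 kcal/mol barrier in enthalpy above the separated molecules at ωB97M-V/def2-TZVP//B3LYP-D3(BJ)/def2-SVP in the gas phase. The free energy of activation is the free-energy gap between the transition state and its starting point, the quantity that governs the rate of a step. The harmonic treatment yields a 23.7 kcal/mol barrier in free energy (harmonic, 1 atm) above the separated molecules at ωB97M-V/def2-TZVP//B3LYP-D3(BJ)/def2-SVP in the gas phase. How much hangs on the low modes? Handling them after Grimme yields a 24.5 kcal/mol barrier in free energy (low modes after Grimme, 1 atm) above the separated molecules at ωB97M-V/def2-TZVP//B3LYP-D3(BJ)/def2-SVP in the gas phase. And the standard state? Its change leads to a 22.7 kcal/mol barrier in free energy (low modes after Grimme, 1 M) above the separated molecules at ωB97M-V/def2-TZVP//B3LYP-D3(BJ)/def2-SVP in the gas phase.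

From where should the count begin? The two partners can settle into a complex, and that minimum has a 14.9 kcal/mol barrier in electronic energy above the complex of the two partners at ωB97M-V/def2-TZVP//B3LYP-D3(BJ)/def2-SVP in the gas phase. In free energy the same zero has a 16.8 kcal/mol barrier in free energy (low modes after Grimme, 1 atm) above the complex of the two partners at ωB97M-V/def2-TZVP//B3LYP-D3(BJ)/def2-SVP in the gas phase. How far apart do the two zeros lie? Counted from the complex of the two partners the barrier in electronic energy at B3LYP-D3(BJ)/def2-SVP in the gas phase is 6.9 kcal/mol higher than counted from the separated molecules. One caution: in a basis of this size each partner borrows the other's basis functions once the two are close, which lowers the complex and the transition state by a few kcal/mol against the separated molecules (basis-set superposition).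

Where does the step lead? It comes with a reaction energy of -41.9 kcal/mol in electronic energy between the minima at the two ends of the path at ωB97M-V/def2-TZVP//B3LYP-D3(BJ)/def2-SVP in the gas phase. Beside it stands a reaction energy of -40.0 kcal/mol in electronic energy between the minima at the two ends of the path at B3LYP-D3(BJ)/def2-SVP in the gas phase. The step also carries a reaction energy of -46.4 kcal/mol in electronic energy between the separate, relaxed molecules of the two sides at ωB97M-V/def2-TZVP//B3LYP-D3(BJ)/def2-SVP in the gas phase. The blind forecast of -42.0 kcal/mol for the reaction energy in electronic energy between the separate, relaxed molecules of the two sides at ωB97M-V/def2-TZVP//B3LYP-D3(BJ)/def2-SVP in the gas phase proved 4.4 kcal/mol too high.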